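We start with what is on the board: `C[c:6]1[n:11][n:4][cH:1][n:3][n:2]1.CC(C)[C:5]#[CH:8]>>CC(C)[C:5]1=[CH:8][C@@:6]2(C)[N:11]=[N:4][C@@H:1]1[N:3]=[N:2]2`. In the six-membered ring, C6 carries a methyl group and C1 carries a hydrogen. On the other partner, C5 carries an isopropyl group and C8 a hydrogen. The drawing joins C6 to C8 and C1 to C5, so two bonds form. N2-N3 and N11-N4 each rise to a double bond, C5-C8 drops from a triple to a double bond, and all four nitrogens stay in the product.

The step drawn here, read from left to right, is a Diels-Alder reaction of an azine with an alkyne.

From the structures alone, what height should we look for? The forecaster reasoned that a ring with only a methyl group and a hydrogen would be an ordinary partner of its class. The alkyne should be a somewhat slow partner because its linear triple bond must bend. For the overall energy, the forecaster reasoned that two new sigma bonds would outweigh the pi bonds given up and the weak stabilisation of the ring. It expected the two azo groups of the bicyclic product to temper that gain.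

Now we need an energy. For our convention, unless the sentence names something else, read every energy as electronic energy at ωB97M-V/def2-TZVP on geometries from B3LYP-D3(BJ)/def2-SVP in the gas phase and every barrier as measured from the separated molecules. The calculation gives a barrier that comes to 16.6 kcal/mol above the separated molecules, in electronic energy at ωB97M-V/def2-TZVP//B3LYP-D3(BJ)/def2-SVP in the gas phase. As to that height, the blind forecast of 18.0 kcal/mol for the barrier in electronic energy above the separated molecules at ωB97M-V/def2-TZVP//B3LYP-D3(BJ)/def2-SVP in the gas phase lies 1.4 kcal/mol over the calculated value and counts as a hit.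

We now walk along the kinds of energy. Next comes a barrier that comes to 17.8 kcal/mol above the separated molecules, in electronic energy with zero-point energy at ωB97M-V/def2-TZVP//B3LYP-D3(BJ)/def2-SVP in the gas phase. The enthalpy entry is a barrier that comes to 17.0 kcal/mol above the separated molecules, in enthalpy at ωB97M-V/def2-TZVP//B3LYP-D3(BJ)/def2-SVP in the gas phase.

The quantity that enters a rate constant is the difference between the transition state and the reactants in their chosen standard state, with the thermal terms counted.

On that scale we write a barrier that comes to 31.5 kcal/mol above the separated molecules, in free energy (harmonic, 1 atm) at ωB97M-V/def2-TZVP//B3LYP-D3(BJ)/def2-SVP in the gas phase. Its neighbour on the board is a barrier that comes to 31.7 kcal/mol above the separated molecules, in free energy (low modes after Grimme, 1 atm) at ωB97M-V/def2-TZVP//B3LYP-D3(BJ)/def2-SVP in the gas phase. The other standard state brings a barrier that comes to 29.8 kcal/mol above the separated molecules, in free energy (low modes after Grimme, 1 M) at ωB97M-V/def2-TZVP//B3LYP-D3(BJ)/def2-SVP in the gas phase.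

Now we keep the geometries and change the method. The barrier in electronic energy above the separated molecules in the gas phase, always with the saddle point and the minima on both sides as optimised at B3LYP-D3(BJ)/def2-SVP, comes to 12.7 kcal/mol at B3LYP-D3(BJ)/def2-SVP, 20.2 kcal/mol at B3LYP/6-31G(d), 11.0 kcal/mol at B3LYP-D3(BJ)/6-31G(d), 19.0 kcal/mol at ωB97X-D/def2-TZVP and 16.6 kcal/mol at ωB97M-V/def2-TZVP.

Last we surround the molecules with a continuum. With the first solvent, the barrier, counted from the separated molecules, rises by 2.2 kcal/mol on the way from the gas phase into the SMD (solvation model based on density) continuum model of acetonitrile, at B3LYP-D3(BJ)/def2-SVP, in electronic energy. Likewise, the barrier, counted from the separated molecules, rises by 3.1 kcal/mol on the way from the gas phase into the SMD (solvation model based on density) continuum model of toluene, at B3LYP-D3(BJ)/def2-SVP, in electronic energy.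

Where does the step lead? The step ends at a -40.0 kcal/mol reaction energy between the separate, relaxed molecules of the two sides, in electronic energy at ωB97M-V/def2-TZVP//B3LYP-D3(BJ)/def2-SVP in the gas phase. The path has a -34.2 kcal/mol reaction energy between the minima at the two ends of the path, in electronic energy at ωB97M-V/def2-TZVP//B3LYP-D3(BJ)/def2-SVP in the gas phase. The blind forecast of -30.0 kcal/mol for the reaction energy in electronic energy between the separate, relaxed molecules of the two sides at ωB97M-V/def2-TZVP//B3LYP-D3(BJ)/def2-SVP in the gas phase lies 10.0 kcal/mol over the calculated value.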